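Question: which bonds are made and which are lost in `c1cc([C:1](CCC/[CH:5]=[CH:2]/[CH:8]=[CH2:4])=[CH2:6])co1>>c1cc([C@@:1]23CCC[C@@H:5]2[CH:2]=[CH:8][CH2:4][CH2:6]3)co1`, and between which labelled atoms?

In the reactant `[CH2:4]=[CH:8]/[CH:2]=[CH:5]/CCC[C:1](=[CH2:6])c1ccoc1`, C1 carries a furan ring, attached through a ring carbon that is not bonded to the ring oxygen. A chain of three methylene groups links C1 to C5, and C4 and C6 are methylene ends. The step drawn here, read from left to right, is an intramolecular Diels-Alder reaction. The four-carbon diene runs through C5, C2, C8 and C4, with its double bond at C5 drawn trans. The partner double bond lies between C6 and C1, in the same molecule. The product `[CH:8]1=[CH:2][C@H:5]2CCC[C@@:1]2(c2ccoc2)[CH2:6][CH2:4]1` is a single bicyclic molecule: a six-membered carbocycle fused to a five-membered carbocycle, with the furan ring as a substituent. Two bonds form. C4-C6 forms between the two methylene ends. C5-C1 forms between the two carbons at the ends of the tether, and it is the bond that the two rings share. Three double bonds of the reactant are gone: C5-C2 drops to a single bond, C4-C8 drops to a single bond, and C6-C1 drops to a single bond. C8-C2 rises to a double bond, the one double bond of the new six-membered ring outside the furan. In the product, C1 is a quaternary stereocentre bearing the furan ring, and C5 is a stereocentre bearing one hydrogen.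

Both reaction energies are differences between the reactant and the product, each at its lowest located minimum, product side less reactant side; throughout this class one molecule becomes another; energies, geometries and harmonic frequencies alike come from B3LYP-D3(BJ)/def2-SVP, gas phase. This step has an electronic reaction energy of -30.6 kcal/mol; with zero-point energy it stands at -26.8 kcal/mol: a correction of +3.8 kcal/mol. Every vibration keeps some energy even at absolute zero, its zero-point energy; the number of molecules stays the same, so no free motion is traded for vibration: the correction comes from vibrations that have grown stiffer or softer. Over 14,077 computed steps of every class in which one molecule becomes another (up to 26 non-hydrogen atoms), the median of the corrections is 0.0 kcal/mol and four in five fall between -0.9 kcal/mol and +1.8 kcal/mol; without a class to go by, the estimate is the electronic reaction energy itself, give or take 1.8 kcal/mol. Among 360 counted steps of this class the median correction is +4.1 kcal/mol; +3.6 kcal/mol to +4.6 kcal/mol holds four in five; the step told here stands inside that range. To estimate the reaction energy with zero-point energy of a further step of this class, add 4.1 kcal/mol to its electronic reaction energy and allow 0.5 kcal/mol, that range's farthest reach from its median; both margins are on the correction between the two kinds of energy, neither on the level's own error. On this step the coarser rule adds nothing: -30.6 kcal/mol against -26.8 kcal/mol computed, 3.8 kcal/mol apart, outside the coarser rule's margin of 1.8 kcal/mol. By the class's median, -30.6 kcal/mol plus 4.1 kcal/mol, the estimate for this step is -26.5 kcal/mol: a gap of 0.3 kcal/mol to the computed -26.8 kcal/mol, inside the class's margin of 0.5 kcal/mol; of the two the class's rule lands nearer.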